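For the step `CCC[C@@H:5]([CH3:6])[Se@@:9](C)=[O:3]>>CCC[CH:5]=[CH2:6].C[Se:9][OH:3]`, which bonds change between which atoms, how far and which way is its barrier corrected, and what margin applies to a further reaction of the class?

The step drawn here, read from left to right, is a selenoxide syn elimination.

The bonds to be made and broken are these: H6-O3 forms, H6-C6 breaks, C5-Se9 breaks, Se9-O3 drops to a single bond, and C6-C5 rises to a double bond. The reactant is a single neutral molecule, a selenoxide. As drawn, Se9 carries three groups: a methyl group, O3 by a double bond, and C5. C5 is a secondary carbon that bears Se9, C6, a propyl chain and one hydrogen. C6 is a methyl carbon on C5, and H6 is one of its three hydrogens. C5 and Se9 are both drawn with a defined configuration, so the reactant has two stereocentres. O3 carries no hydrogen in the reactant. The reacting atoms are H6, O3, Se9, C5 and C6; no bond of the propyl chain or of the methyl group on Se9 is on the list of changes. C5-Se9 is the only bond joining Se9 to the carbon chain, so the step splits the reactant into two molecules, both drawn neutral. One is an alkene, with a new double bond whose end C5 bears the propyl chain and one hydrogen and whose end C6 bears two hydrogens. The other is a selenenic acid, in which Se9 bears the methyl group and O3, and O3 bears the former H6. Neither product has a stereocentre as drawn.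

Counted from the reactant at its lowest located minimum; in this class one molecule passes through the saddle point; all at B3LYP-D3(BJ)/def2-SVP in the gas phase, the geometries and harmonic frequencies too.

Vibrations keep half a quantum each even at absolute zero: the zero-point energy; its change on the way to the saddle point goes into the barrier.

The barrier goes from 18.1 kcal/mol in electronic energy to 14.6 kcal/mol with zero-point energy: by -3.5 kcal/mol.

Over 69 counted reactions of the class: a median of -3.6 kcal/mol, -3.9 kcal/mol to -3.3 kcal/mol for four in five.

For a further reaction of the class: its electronic barrier less 3.6 kcal/mol, margin 0.3 kcal/mol: enough in at least four of five counted reactions.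

18.1 kcal/mol less 3.6 kcal/mol leaves 14.5 kcal/mol; computed: 14.6 kcal/mol; the gap, 0.1 kcal/mol, lies inside the margin. This step's electronic barrier is better taken from ωB97M-V/def2-TZVP, which on the same geometries gives 25.2 kcal/mol.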